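`[SH-:8].[CH3:6][Br:2]`

Two bonds carry this case. S8-C6 forms, and C6-Br2 breaks. The reaction as drawn is `[SH-:8].[CH3:6][Br:2]>>[SH:8][CH3:6].[Br-:2]`. On the reactant side stand an anion, `[SH-:8]`, whose sulfur bears one hydrogen and the formal negative charge, and a neutral partner, `[CH3:6][Br:2]`, in which C6 is bonded to three hydrogens and to Br2. On the product side C6 is bonded to S8 in `[SH:8][CH3:6]`, and the formal negative charge sits on the free bromide, `[Br-:2]`. C6 keeps its three hydrogens throughout, and S8 keeps its one; nothing else in the drawn structures is altered.

The drawn structures leave several matters open, and a discussion of this case has to keep them apart. How long are the two bonds at the reactant end of the path, and what does the energy amount to there? Where along the path does the transition state lie? How high is the barrier, and how does its value depend on the method used for the energy? Does the path pass through any stage between the two ends? Where do the atoms stand at the product end?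

Two conventions are needed to read what comes next. As to energies, what follows is electronic energy at B3LYP-D3(BJ)/ma-def2-SVP (with p functions on hydrogen) in a conductor-like polarizable continuum model of acetonitrile wherever nothing else is named, with each barrier counted from the complex of the two partners; the geometries were optimised in that medium too. As to the bonds, by bond order is meant the Wiberg bond order in the IAO basis, by charge the IAO charge.

The place to begin is the reactant end, with attention on the distance between sulfur and carbon and on the state of the bond to bromine. In the computed path, 1% into the stretch of the path in which the bonds change, the electronic energy at B3LYP-D3(BJ)/ma-def2-SVP (with p functions on hydrogen) in a conductor-like polarizable continuum model of acetonitrile stands at 2.5 kcal/mol above the complex of the two partners; S8-C6 is 3.12 Å long (bond order 0.06), C6-Br2 is 1.98 Å long (0.94).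

The next thing to look for is the top of the profile and its position. On the same scale of progress, the transition state comes at 43% of the stretch of the path in which the bonds change. In the terms of the calculation, judged by how far the bond changes have come, the transition state is early. The geometry there deserves a look of its own, again at both distances around C6: 43% into the stretch of the path in which the bonds change, the electronic energy at B3LYP-D3(BJ)/ma-def2-SVP (with p functions on hydrogen) in a conductor-like polarizable continuum model of acetonitrile stands at 8.4 kcal/mol above the complex of the two partners; S8-C6 is 2.64 Å long (bond order 0.37), C6-Br2 is 2.35 Å long (0.57).

As for the course of each bond taken singly, S8-C6 is half changed at 53% of the stretch of the path in which the bonds change, and C6-Br2 is half changed at 48% of that stretch. Regarding the form of the profile, the path has a single stage.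

The height of the profile at the level of the geometries is a barrier of 8.4 kcal/mol in electronic energy above the complex of the two partners at B3LYP-D3(BJ)/ma-def2-SVP (with p functions on hydrogen) in a conductor-like polarizable continuum model of acetonitrile. A single-point evaluation on the same geometries yields a barrier of 12.1 kcal/mol in electronic energy above the complex of the two partners at ωB97M-V/def2-TZVP//B3LYP-D3(BJ)/ma-def2-SVP (with p functions on hydrogen) in a conductor-like polarizable continuum model of acetonitrile. Both values are model results, and what is shown is the pair of numbers, each tied to its own method.

What remains is the product end, where the interest lies in the new contact at sulfur and in the distance of the departing bromide from C6. There, 99% into the stretch of the path in which the bonds change, the electronic energy at B3LYP-D3(BJ)/ma-def2-SVP (with p functions on hydrogen) in a conductor-like polarizable continuum model of acetonitrile stands at 19.0 kcal/mol below the complex of the two partners; S8-C6 is 1.97 Å long (bond order 0.96), C6-Br2 is 2.94 Å long (0.05).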